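The step to be worked out is `O=C1[C@@H]2[O:8][C@@H:4]2[CH2:3]1>>O=C([C@@H]1[O+:8]=[C-:4]1)[CH3:3]`. How high is the barrier above the reactant, and what is the reaction energy? The answer is wanted in the following convention. The saddle point and the energies at ωB97X-D3/def2-TZVP are those of the data set of Grambow, Pattanaik and Green: electronic energies in the gas phase, each side as the set optimised it. The set checked that the motion of the imaginary mode fits the bonds that change and reports no path followed down from the saddle point. Bond orders (Wiberg, IAO basis) and IAO charges are ours, at B3LYP-D3(BJ)/def2-SVP on the set's geometries, as is any energy named at that level.

Which bonds change? In the reactant a four-membered ketone ring shares two carbon atoms with a three-membered ring that holds O8. C4 is one of these shared atoms and carries H4, and C3 is the ring methylene group beside it. In the product C3 is a methyl carbon and C4 has two neighbours only, inside the three-membered ring with O8. So C3-C4 breaks, C4-H4 breaks and C3-H4 forms. The reacting atoms C3, C4 and H4 form a ring of three atoms at the transition state.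

What would one expect from the structures alone? The forecaster reasoned that the step is the reverse of a two-valent carbon inserting into a bond between carbon and hydrogen. It reasoned that such an insertion should cost next to nothing and release a great deal of energy. The forecaster concluded that the forward barrier should be the reaction energy plus a small increment. It expected a saddle point close to the product, so that H4 should be largely handed over to C3. The forming bond to C3 should then be only moderately stretched, and the breaking bond to C4 was expected to be the longer of the two.

How high is the climb? The calculation finds a barrier of 69.0 kcal/mol above the reactant. On this height, the blind forecast of 75.0 kcal/mol for the barrier lies 6.0 kcal/mol over the calculated value.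

What lies on the far side? The product comes with a reaction energy that comes to 26.7 kcal/mol. The way back has a 42.3 kcal/mol reverse barrier above the product. At this level the insertion costs more than the forecaster expected, so the forward barrier lies further above the reaction energy than forecast.

Where does H4 stand at the saddle point? The optimised structure has C3-H4 at 1.71 Å and C4-H4 at 1.14 Å and C3-C4 at 2.13 Å at the transition state. For the forming bond, the forecast of 1.30 Å for C3-H4 is 0.41 Å shorter than the calculated value. The forecast of 1.35 Å for C4-H4 is 0.21 Å longer than the calculated value.

How far has each bond changed there? In shares of bond order, C3-C4 has made 38% of its change in bond order, and C3-H4 has made 15% of its change in bond order. The saddle point thus lies earlier than forecast, with H4 less far along on its way to C3.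

Answer: a barrier of 69.0 kcal/mol above the reactant at ωB97X-D3/def2-TZVP; a reaction energy of 26.7 kcal/mol at ωB97X-D3/def2-TZVP.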